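Start with what stays put. Both reactions take the same partner, the ketone `[O:8]=[C:9](C(F)(F)F)C(F)(F)F`, whose carbonyl carbon C9 carries two trifluoromethyl groups, and both draw the same two new bonds. The methyl member runs as `C[C:5](=[O:6])[CH:1]=[C:2]=[O:3].FC(F)(F)[C:9](C(F)(F)F)=[O:8]>>C[C:5]1=[CH:1][C:2](=[O:3])[O:8][C:9](C(F)(F)F)(C(F)(F)F)[O:6]1`. O6, the oxygen of the acyl carbonyl, bonds to C9; O8, the ketone oxygen, bonds to C2, the carbon of the ketene unit that also bears O3. The drawn product `C[C:5]1=[CH:1][C:2](=[O:3])[O:8][C:9](C(F)(F)F)(C(F)(F)F)[O:6]1` holds a six-membered ring. In that ring C5-C1 rises to a double bond and O6-C5, C1-C2 and O8-C9 each drop to a single bond.

One thing differs: the group on C5. The methyl member carries a methyl group there, and the chloro member has chlorine in its place, `[O:3]=[C:2]=[CH:1][C:5](=[O:6])Cl`. C5 takes on no new bond partner of its own, yet it is bonded to O6, an atom that gains a bond. What has to be known, then? Does the group on C5 alter the barrier at all? If it does, do the two new bonds stand differently at the transition state, and does O6-C9 answer the change in another way than C2-O8?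

The barrier comes first, and its terms need stating: barriers are counted from the separated molecules; unless something else is named they are given in electronic energy, in the gas phase, at ωB97M-V/def2-TZVP//B3LYP-D3(BJ)/def2-SVP. Set side by side, going from the chloro member to the methyl member lowers the barrier in electronic energy above the separated molecules at ωB97M-V/def2-TZVP//B3LYP-D3(BJ)/def2-SVP in the gas phase by 7.5 kcal/mol, from 5.6 kcal/mol to -1.9 kcal/mol.

A gap in energy says nothing yet about the structures at the saddle point, and those have to be examined member by member. For what comes now, bond orders are Wiberg bond orders in the IAO basis and charges are IAO charges, at B3LYP-D3(BJ)/def2-SVP. As for the place of the saddle point on the path, the transition state is early in both members.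

The bond to ask about now is O6-C9, whose oxygen is attached to C5. What charge does O6 carry at the transition state? The charge on O6 at the transition state of the methyl member, -0.40 e, is more negative than that at the transition state of the chloro member, -0.37 e. Then C2-O8, whose oxygen arrives with the ketone: what does O8 carry? The charge on O8 at the transition state of the methyl member, -0.44 e, is more negative than that at the transition state of the chloro member, -0.41 e. And the two carbons that receive these oxygens? The two members are about the same in the charge on C2 and the charge on C9, all at the transition state.

How evenly do the two new bonds change? The synchronicity at the transition state of the chloro member, 0.88, is larger than that at the transition state of the methyl member, 0.69. Where does each member end once the ring is closed? The reaction energy in electronic energy between the separate, relaxed molecules of the two sides at ωB97M-V/def2-TZVP//B3LYP-D3(BJ)/def2-SVP in the gas phase for the methyl member, -33.5 kcal/mol, is lower than that for the chloro member, -20.9 kcal/mol. What do the energies at the level of the geometries show for the barrier? The barrier in electronic energy above the separated molecules at B3LYP-D3(BJ)/def2-SVP in the gas phase for the methyl member, -8.1 kcal/mol, is lower than that for the chloro member, 0.2 kcal/mol.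

One question remains: how far have the forming bonds come on average? The mean share of their change in bond order that the two forming bonds have made at the transition state of the chloro member, 33%, is larger than that at the transition state of the methyl member, 22%. Does that share go along with the barrier in this pair?

In this pair the lower barrier in electronic energy above the separated molecules at ωB97M-V/def2-TZVP//B3LYP-D3(BJ)/def2-SVP in the gas phase goes with the smaller mean share of their change in bond order that the two forming bonds have made at the transition state.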